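`C[C:5](=O)[C@H:1](N)[CH2:2]O`

Look at C5-H2, C2-H2 and C1-C5 in `C[C:5](=O)[C@H:1](N)[CH2:2]O>>N/[CH:1]=[CH:2]\O.C[CH:5]=O`: which of these have to be made, and which broken? The steps of one class all share one pattern of changing bonds between the same elements; in this step a carbon-hydrogen bond forms, a carbon-carbon bond breaks, a carbon-hydrogen bond breaks and a carbon-carbon single bond becomes a double bond; the members are steps that start from one molecule, taken from two public data sets and computed anew. In the steps of one class the same bonds change and the same ones share an atom; the members have at most 10 non-hydrogen atoms.

Now to your reactant. What is `C[C:5](=O)[C@H:1](N)[CH2:2]O`? It is an open-chain ketone of four carbons, and you start from this one molecule alone. C5 is the carbonyl carbon: it carries the ketone oxygen and a methyl group, and it is bonded to C1. C1 is a stereocentre with an amino group and one hydrogen, and it is bonded to C2. C2 is a methylene carbon with a hydroxyl group, and H2 is one of its two hydrogens. What becomes of these atoms? H2 moves from C2 to C5: C2-H2 breaks and C5-H2 forms. C1-C5 breaks as well, which splits the molecule in two. C5 leaves with its methyl group and its oxygen and, now bearing H2, is the carbonyl carbon of acetaldehyde, `C[CH:5]=O`. C1-C2 rises to a double bond, and the other product is `N/[CH:1]=[CH:2]\O`, an alkene with the amino group on C1 and the hydroxyl group on C2, drawn cis to each other. The stereocentre at C1 is gone. At the saddle point, C5, H2, C2 and C1 form a ring of four atoms.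

Electronic energies in the gas phase, barriers from the minimum at the reactant end of the path; both levels on geometries from B3LYP-D3(BJ)/def2-SVP. The barrier of this step: 67.5 kcal/mol at B3LYP-D3(BJ)/def2-SVP; 72.2 kcal/mol at ωB97M-V/def2-TZVP; the move, +4.7 kcal/mol. The class's own record, 309 steps computed alike: a median move of +2.7 kcal/mol, eight of ten from +0.1 kcal/mol to +5.4 kcal/mol: this step lies inside that span. Take the barrier at B3LYP-D3(BJ)/def2-SVP of a next step computed alike and add the median of its class; the barrier at ωB97M-V/def2-TZVP should lie within 2.7 kcal/mol of that: the sum lay that near in eight of ten or more of the steps counted. If nothing is added, this step's barrier at B3LYP-D3(BJ)/def2-SVP is 4.7 kcal/mol off the one at ωB97M-V/def2-TZVP; once the median is added the distance is 2.0 kcal/mol (the sum: 70.2 kcal/mol): within the allowance. The 309 steps counted include this step.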